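`CC(C)(C)[CH:5]=[C:9]=O.FC(F)(F)C=[C:2]=[O:6]`

Let me read what is drawn. One molecule carries a tert-butyl group on C5, and C5 also bears one hydrogen. C5 is double-bonded to C9, and C9 is double-bonded to its oxygen. The other molecule has C2 double-bonded to O6. On its other side, C2 is double-bonded to a carbon that bears a trifluoromethyl group and a hydrogen. So the tert-butyl group sits directly on a reacting atom. The trifluoromethyl group sits one carbon away from C2.

I write the step out: `CC(C)(C)[CH:5]=[C:9]=O.FC(F)(F)C=[C:2]=[O:6]>>CC(C)(C)[C@H:5]1[C:9](=O)[O:6]/[C:2]1=C/C(F)(F)F`.

The step drawn here, read from left to right, is a [2+2] cycloaddition of two ketenes to a 4-alkylidene beta-lactone (the diketene type).

Now I count what must change. From the tert-butyl ketene, the reacting double bond is C5-C9. From the trifluoromethyl ketene, it is C2-O6. Two bonds form, C5-C2 and C9-O6. C5-C9 drops to a single bond. C2-O6 drops to a single bond. So four bonds are in play. The drawn product holds a ring of four atoms. Going round it, I meet C5, C2, O6 and C9, and then C5 again. C9 keeps its oxygen as a carbonyl group. C5 keeps its tert-butyl group and its hydrogen. The double bond from C2 to the carbon with the trifluoromethyl group stays, now outside the ring. One molecule comes out of two.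

What would someone say from these structures alone? The forecaster reasoned that the tert-butyl group would release electrons and make C5 a good donor. It thought the trifluoromethyl group would make C2 a very good acceptor. The attack of C5 on C2 should therefore come first. O6 would then swing round to C9 and close the ring. The forecaster concluded that the path would pass over a single saddle and run in two stages. It judged that the transition state would sit near the middle of the path. It argued that the matched partners should keep the barrier down. The tert-butyl group should push the barrier up somewhat.

Now I walk the path from the reactant end. Unless something else is named, an energy here is an electronic energy at B3LYP-D3(BJ)/def2-SVP in the gas phase, and a barrier is counted from the complex of the two partners. Bond orders are Wiberg bond orders in the IAO basis. I begin near the start of the stretch and look at the two gaps, C5-C2 and C9-O6. At 2% of the stretch of the path in which the bonds change the electronic energy at B3LYP-D3(BJ)/def2-SVP in the gas phase is 7.2 kcal/mol above the complex of the two partners, with C5-C2 at 2.58 Å (bond order 0.10), C9-O6 at 2.98 Å (0.02).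

Where does the top of the climb lie? The transition state comes at 58% of the stretch of the path in which the bonds change. How high is it? The calculation gives a 15.7 kcal/mol barrier in electronic energy above the complex of the two partners at B3LYP-D3(BJ)/def2-SVP in the gas phase. Beside it stands a 15.6 kcal/mol barrier in electronic energy above the complex of the two partners at ωB97M-V/def2-TZVP//B3LYP-D3(BJ)/def2-SVP in the gas phase. The blind forecast of 21.0 kcal/mol for the barrier in electronic energy above the complex of the two partners at B3LYP-D3(BJ)/def2-SVP in the gas phase was 5.3 kcal/mol too high. As to where the saddle sits on the path, the blind forecast that the transition state would be central holds: judged by how far the bond changes have come, the transition state is central.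

Do the two new bonds change side by side, or one behind the other? I take each in turn. C5-C2 is half changed at 36% of the stretch of the path in which the bonds change. C9-O6 is half changed at 78% of that stretch. On the sequence, the blind forecast that C5-C2 would change before C9-O6 along the path holds: along the path C9-O6 lags behind C5-C2.

And the overall shape of the path? The forecast that the path would run in two stages holds: the path runs in two stages through a single transition state, with no minimum between them.

Then I read C5-C2 and C9-O6 again, on the other side of the saddle. At 99% of the stretch of the path in which the bonds change the electronic energy at B3LYP-D3(BJ)/def2-SVP in the gas phase is 8.2 kcal/mol below the complex of the two partners, with C5-C2 at 1.50 Å (bond order 0.98), C9-O6 at 1.46 Å (0.88). The point at 99% of that stretch is not the path's end: its energy stands 17.5 kcal/mol above the minimum at the product end of the path. The calculation finds a reaction energy in electronic energy between the minima at the two ends of the path at B3LYP-D3(BJ)/def2-SVP in the gas phase that comes to -25.7 kcal/mol.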